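`C[C:9](=[O:5])[N:7](C(F)F)[Si:8](C)(C)C>>C/[C:9]([O:5][Si:8](C)(C)C)=[N:7]\C(F)F`

`C[C:9](=[O:5])[N:7](c1cccnc1)[Si:8](C)(C)C>>C/[C:9]([O:5][Si:8](C)(C)C)=[N:7]\c1cccnc1`

The two reactions drawn here belong to one class: read from left to right, each is a 1,3-shift of a silyl group from nitrogen to oxygen.

Both reactions share one reacting core: an acetyl group, with its methyl group and carbonyl oxygen O5 on C9, is bonded through C9 to the amide nitrogen N7, and N7 also bears a trimethylsilyl group through Si8. Each reactant is a tertiary amide with silicon on its nitrogen. In the difluoromethyl member, the remaining substituent on N7 is a carbon carrying two fluorines and one hydrogen. In the 3-pyridyl member, it is a six-membered ring containing one nitrogen, bonded to N7 through a ring carbon that is separated from the ring nitrogen by one carbon atom. In both reactions, the Si8-O5 bond forms and the Si8-N7 bond breaks; in the same step, N7-C9 rises to a double bond and C9-O5 drops to a single bond. The one group that differs is bonded directly to N7, the atom whose bond to Si8 breaks. Each product is a silyl imidate: O5 carries the trimethylsilyl group, and N7 is doubly bonded to C9 and singly bonded to the difluoromethyl or 3-pyridyl group.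

A barrier means, for both members, the height above the reactant at its lowest located minimum; the energies at both levels rest on the geometries optimised at B3LYP-D3(BJ)/def2-SVP; the numbers compared are electronic energies in the gas phase; no lower barrier is named where the two lie within 1.0 kcal/mol.

The difluoromethyl member comes to a barrier of 17.9 kcal/mol at M06-2X/def2-TZVP, the 3-pyridyl member to one of 16.5 kcal/mol; the gap is 1.4 kcal/mol, and the lower barrier is the 3-pyridyl member's.

For the difluoromethyl member the barrier at ωB97M-V/def2-TZVP is 16.2 kcal/mol, for the 3-pyridyl member it is 15.7 kcal/mol: 0.5 kcal/mol apart, and so too close to call.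

From M06-2X/def2-TZVP to ωB97M-V/def2-TZVP the difluoromethyl member's barrier moves by -1.7 kcal/mol and the 3-pyridyl member's by -0.8 kcal/mol; taken as the 3-pyridyl member's barrier less the difluoromethyl member's, the gap is -1.4 kcal/mol at M06-2X/def2-TZVP and -0.5 kcal/mol at ωB97M-V/def2-TZVP, a move of 0.9 kcal/mol.

For the 244 pairs counted in this class, which 171 reactions make up, the median size of a barrier's move is 1.3 kcal/mol, that of a gap's move 0.3 kcal/mol; 0.7 kcal/mol or less is the move of eight gaps in ten; 154 of the pairs have a gap that is called at M06-2X/def2-TZVP: at ωB97M-V/def2-TZVP the order is kept in 135 of these, turned round in none and too close to call in 19; this pair is among those counted.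

As for a further pair of this class, the gap at ωB97M-V/def2-TZVP is estimated as the gap at M06-2X/def2-TZVP, plus or minus 0.7 kcal/mol in eight cases of ten; a barrier by itself moves by 1.3 kcal/mol in the median, at least twice as far as a gap (0.3 kcal/mol); how true either level is lies outside these numbers.

For this pair the gap's move is 0.9 kcal/mol: beyond the 0.7 kcal/mol that covers eight cases of ten; the 3-pyridyl member has the lower barrier at M06-2X/def2-TZVP; at ωB97M-V/def2-TZVP the two are too close to call.

How often such an estimate holds was counted on some computed cases of the class; for further cases it may hold less often.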